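In `C=C[C:6](=O)[CH:7](C)[N:8]=[O:9]>>C=C[C:6](=O)/[N+:8]([O-:9])=[CH:7]/C` the bond to be made is C6-N8 and the bond to be broken is C7-C6. In this step a carbon-nitrogen bond forms, a carbon-carbon bond breaks, a carbon-nitrogen single bond becomes a double bond and a nitrogen-oxygen double bond becomes a single bond; the steps of its class, steps that start from one molecule, taken from a public data set and computed anew, all share this pattern of bonds between the same elements. Of a structure only the changing bonds, and which of them have an atom in common, decide on membership; 8 non-hydrogen atoms is the largest member's size. The two structures are isomers, each a single open-chain molecule. The reactant is a ketone with a nitroso group on the carbon next to the carbonyl group. Its carbonyl carbon C6 bears the carbonyl oxygen and a vinyl group, and its third neighbour is C7. C7 carries one hydrogen, a methyl group and the nitrogen N8 of the nitroso group. N8 has a single bond to C7 and a double bond to O9, and its only link to C6 runs through C7, which places the two atoms one atom apart. Along with the exchange of partners at C6, C7-N8 rises to a double bond and N8-O9 drops to a single bond. At the saddle point three of the four labelled atoms form a ring and the fourth lies outside it. The product is a nitrone with an acyl group on its nitrogen: N8 now bears C6 and a formal positive charge, O9 bears a formal negative charge, and C7 is the doubly bonded carbon of the nitrone, holding its hydrogen and methyl group. Measured from the minimum at the reactant end of the path, the two barriers share one level, B3LYP-D3(BJ)/def2-SVP in the gas phase, which also gave geometries and harmonic frequencies; in this class one molecule passes through the saddle point. At absolute zero the vibrations still hold energy, the zero-point energy; its change up to the saddle point corrects the electronic barrier. In electronic energy the barrier is 28.9 kcal/mol, with zero-point energy 27.6 kcal/mol: this step's correction comes to -1.3 kcal/mol. 31 steps counted for the class: a median correction of -1.7 kcal/mol, four in five between -2.4 kcal/mol and -1.0 kcal/mol; this step's correction lies inside that range. On a further step of the class take 1.7 kcal/mol off the electronic barrier and keep a margin of 0.7 kcal/mol: that held in at least four of five counted steps. Here: 28.9 kcal/mol less 1.7 kcal/mol leaves 27.2 kcal/mol, against 27.6 kcal/mol computed: 0.4 kcal/mol apart, inside the margin.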